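A forecaster looking at this step had the drawn structures, the bonds that change, the level and the medium, and it had no number from the calculation. The step on the page is `CC[N+:8](=[CH2:7])[O-:6].COC(OC)[C:4]#[C:3]C>>CC[N:8]1[CH2:7][C:4](C(OC)OC)=[C:3](C)[O:6]1`. The step drawn here, read from left to right, is a 1,3-dipolar cycloaddition of a nitrone to an alkyne. Partner A is `[CH2:7]=[N+:8]([O-:6])CC`, which bears O6, C7 and N8, and partner B is `C[C:3]#[C:4]C(OC)OC`, which bears C3 and C4.

Start with the drawing. In partner A, C7 is a methylene end double bonded to N8, and N8 carries O6 and an ethyl group. In partner B, a triple bond joins C3 and C4. C3 bears a methyl group, and C4 bears the carbon with the two methoxy groups. Two bonds form, C7-C4 and O6-C3, and they close a five-membered ring of C7, C4, C3, O6 and N8. C7-N8 drops to a single bond, and C4-C3, drawn as a triple bond, is the double bond of the ring in the product.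

The forecaster mistook C7 for the nucleophilic end of the dipole, which in a nitrone is the oxygen, and so took O6 for the less reactive end. It reasoned, probably wrongly, that the acetal group would make C4 the more electrophilic alkyne carbon, a role that more likely falls to C3. The methyl group on C3 was thought to push the same way, towards an electrophilic C4, though it probably makes C4 more nucleophilic instead. On the forecaster's premises, the C7-C4 distance should be noticeably shorter than the O6-C3 distance at the transition state. The forecaster thought alkynes poorer partners for a dipole than activated alkenes, and it judged the nitrone carbon here to be unactivated. It reasoned from these points to a figure for the climb from the complex of the two partners. The forecaster pictured the alkyne only partly bent at the transition state, and it concluded that the transition state would be central.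

Now the calculation. Unless the sentence names something else, read every energy as free energy (harmonic, 1 atm) at B3LYP-D3(BJ)/def2-TZVP on geometries from B3LYP-D3(BJ)/def2-SVP in the gas phase and every barrier as measured from the complex of the two partners. The path runs in one stage, and the saddle point on it has a single imaginary frequency of 366i cm-1.

Which pair of frontier orbitals faces the narrower gap? Partner A has the HOMO of partner A at -6.1 eV at B3LYP-D3(BJ)/def2-SVP and the LUMO of partner A at -0.7 eV at B3LYP-D3(BJ)/def2-SVP. Partner B has the HOMO of partner B at -7.1 eV at B3LYP-D3(BJ)/def2-SVP and the LUMO of partner B at 0.9 eV at B3LYP-D3(BJ)/def2-SVP. The gap from the HOMO of partner B to the LUMO of partner A at B3LYP-D3(BJ)/def2-SVP, 6.4 eV, is smaller than the gap from the HOMO of partner A to the LUMO of partner B at B3LYP-D3(BJ)/def2-SVP, 7.1 eV.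

Getting the two partners over the saddle point takes a barrier of 20.1 kcal/mol above the complex of the two partners, in free energy (harmonic, 1 atm) at B3LYP-D3(BJ)/def2-TZVP//B3LYP-D3(BJ)/def2-SVP in the gas phase. The blind forecast of 23.0 kcal/mol for the barrier in free energy (harmonic, 1 atm) above the complex of the two partners at B3LYP-D3(BJ)/def2-TZVP//B3LYP-D3(BJ)/def2-SVP in the gas phase turned out 2.9 kcal/mol too high. Over the whole step the calculation arrives at a reaction energy that comes to -31.5 kcal/mol between the minima at the two ends of the path, in free energy (harmonic, 1 atm) at B3LYP-D3(BJ)/def2-TZVP//B3LYP-D3(BJ)/def2-SVP in the gas phase.

Next comes the geometry of the two new bonds. The new ring has C7-C4 at 1.51 Å at the product end of the path, and the optimised saddle point has C7-C4 at 2.16 Å at the transition state. The forecast of 2.18 Å for C7-C4 turned out 0.02 Å too long, which counts as a hit. On the oxygen side, the ring holds O6-C3 at 1.36 Å at the product end of the path, and the saddle point holds O6-C3 at 2.14 Å at the transition state. The forecast of 2.32 Å for O6-C3 turned out 0.18 Å too long. The motion across the saddle point involves both bonds. C7-C4 makes up 62% of the stretching of the two forming bonds in the imaginary mode, and O6-C3 makes up 38% of the stretching of the two forming bonds in the imaginary mode.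

How far have the bonds come by then? Bond orders are Wiberg bond orders in the IAO basis and charges are IAO charges, at B3LYP-D3(BJ)/def2-SVP. The structure carries a C7-C4 bond order of 0.35 at the transition state and an O6-C3 bond order of 0.30. Within the old framework of the two partners it shows a C7-N8 bond order of 1.40, a C4-C3 bond order of 2.41 and an N8-O6 bond order of 1.23. The calculation rates the pair of new bonds with a synchronicity of 0.89 at the transition state. The two forming bonds have made 31% of their change in bond order on average at the transition state. The blind forecast that the transition state would be central does not hold: the transition state is early.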